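`CC(C)[C@@H:5]1[CH:6]=[CH:3][C:7]1=O>>CC(C)/[CH:5]=[CH:6]\[CH:3]=[C:7]=O`

`C[Si](C)(C)O[C@@H:5]1[CH:6]=[CH:3][C:7]1=O>>C[Si](C)(C)O/[CH:5]=[CH:6]\[CH:3]=[C:7]=O`

The two reactions shown share their class: either one, taken from left to right as drawn, is an electrocyclic ring opening of a cyclobutenone to a vinylketene.

The single change between the two structures is the group on C5: an isopropyl group in the isopropyl member, a trimethylsiloxy group in the trimethylsiloxy member. On the left-hand side of each reaction stands a four-membered ring. Its atoms are C5, C6, C3 and C7. C7 is the ring's carbonyl carbon, C3 and C6 share the ring's double bond, and C5 carries one hydrogen and the changed group. On the right-hand side stands an open chain running C5, C6, C3, C7, with a ketene at C7. The same bonds change in both reactions. C7-C5 breaks, and the ring is gone. C3-C6 drops to a single bond. C6-C5 rises to a double bond. C7-C3 rises to a double bond, and C7 now carries two double bonds, one to C3 and one to its oxygen. The changed group sits directly on C5, an atom whose bonds change, on both sides. On the left-hand side C5 is a ring atom at one end of C7-C5. On the right-hand side it is the chain end, double-bonded to C6. The trimethylsiloxy member's group is attached to C5 through oxygen, the isopropyl member's through carbon.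

Both reaction energies are defined alike: the difference between the reactant and the product, each at its lowest located minimum, with the left-hand side subtracted; the reaction energies compared are electronic ones, from the single level B3LYP-D3(BJ)/def2-SVP; structures are not part of the comparison: reactants and products are the gas-phase ones in both media; lower means further towards the negative; at 1.0 kcal/mol or less apart, two reaction energies are too close to call.

The reaction energies in the gas phase are -5.1 kcal/mol (the isopropyl member) and -10.7 kcal/mol (the trimethylsiloxy member), so that the trimethylsiloxy member lies 5.6 kcal/mol lower.

The isopropyl member's reaction energy in a conductor-like polarizable continuum model of acetonitrile amounts to -3.5 kcal/mol, the trimethylsiloxy member's to -9.6 kcal/mol, so that the trimethylsiloxy member lies 6.1 kcal/mol lower.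

The trimethylsiloxy member's reaction energy less the isopropyl member's equals the energy of an exchange on paper, in which the trimethylsiloxy member's reaction runs forwards and the isopropyl member's backwards.

The step from the gas phase to the conductor-like model of acetonitrile changes the reaction energy of the isopropyl member by +1.6 kcal/mol and that of the trimethylsiloxy member by +1.1 kcal/mol; with its sign, the difference is -5.6 kcal/mol before and -6.1 kcal/mol after the change, 0.5 kcal/mol apart.

For 275 pairs from 256 reactions of the class, the median sizes are 1.8 kcal/mol for the shift of a reaction energy and 0.5 kcal/mol for the change of a difference; in eight pairs out of ten the change stays at 1.0 kcal/mol or less; ranking is possible in the gas phase for 198 pairs: in the conductor-like model of acetonitrile the ranking comes out the same in 184, opposite in none, too close to call in 14; this pair is part of that count.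

For one more pair from the class, take the difference as it stands in the gas phase and use that value in the conductor-like model of acetonitrile: eight pairs out of ten stay within 1.0 kcal/mol; the ranking is kept in 184 of 198 ranked pairs; for a single reaction energy the median shift is 1.8 kcal/mol, two times the difference's 0.5 kcal/mol or more; the 1.0 kcal/mol reflects how the differences scatter, not how accurate the continuum model is.

Held against that rule, this pair's difference changes by 0.5 kcal/mol, within the rule's 1.0 kcal/mol; in the gas phase as in the conductor-like model of acetonitrile, the lower reaction energy belongs to the trimethylsiloxy member.

How often such an estimate holds was counted on some computed cases of the class; for further cases it may hold less often.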